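The forecaster thought first of a cyclic group transfer on seeing `C[CH2:2][CH2:8][OH:1].[H]/[N:4]=[CH:3]\N>>[O:1]=[CH2:8].C[CH2:2][CH:3](N)[NH2:4]`. Partner A is `C[CH2:2][CH2:8][OH:1]`, which bears O1, C2, H1 and C8, and partner B is `[H]/[N:4]=[CH:3]\N`, which bears C3 and N4. In partner A, C8 carries O1, which carries H1, and C8 is also joined to C2, which bears a methyl group. In partner B, C3 bears an amino group and is doubly bonded to N4. Reading the two sides against each other, C2-C3 forms, H1-N4 forms, C8-C2 breaks and O1-H1 breaks. C8-O1 rises to a double bond and C3-N4 drops to a single bond. At the transition state the reacting atoms O1, H1, N4, C3, C2 and C8 form a ring of six atoms.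

The forecaster reasoned that a carbon-carbon bond would have to break while a new one was made. It argued that a carbon would bridge two centres poorly for want of a spherical valence orbital. It thought that the passage of hydrogen from oxygen to nitrogen would be comparatively cheap. The forecaster judged that the forming carbonyl would offer some pull. It concluded that the carbon migration would dominate the cost. It expected a barrier above those of pericyclic steps that only shuttle hydrogen. The forecaster pictured C2 roughly midway between C8 and C3. Both carbon-carbon partial bonds should be long, and the breaking C8-C2 should be somewhat shorter than the forming C2-C3. The forecaster assumed that bond breaking and bond making would be nearly synchronous. It reasoned that the step would not be strongly exothermic, so the transition state should sit near the middle of the path.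

Frontier orbitals open the calculated account. Partner A offers the HOMO of partner A at -7.3 eV at B3LYP-D3(BJ)/def2-SVP and the LUMO of partner A at 1.2 eV at B3LYP-D3(BJ)/def2-SVP. Partner B offers the HOMO of partner B at -6.6 eV at B3LYP-D3(BJ)/def2-SVP and the LUMO of partner B at 1.1 eV at B3LYP-D3(BJ)/def2-SVP. The gap from the HOMO of partner A to the LUMO of partner B at B3LYP-D3(BJ)/def2-SVP, 8.4 eV, is larger than the gap from the HOMO of partner B to the LUMO of partner A at B3LYP-D3(BJ)/def2-SVP, 7.8 eV.

Now the energy of the step. Barriers are counted from the separated molecules; unless something else is named they are given in electronic energy, in the gas phase, at ωB97M-V/def2-TZVP//B3LYP-D3(BJ)/def2-SVP. The calculation gives a barrier in electronic energy above the separated molecules at ωB97M-V/def2-TZVP//B3LYP-D3(BJ)/def2-SVP in the gas phase that comes to 65.0 kcal/mol. The blind forecast of 58.0 kcal/mol for the barrier in electronic energy above the separated molecules at ωB97M-V/def2-TZVP//B3LYP-D3(BJ)/def2-SVP in the gas phase was 7.0 kcal/mol too low. The balance between the two sides of the reaction is a 6.9 kcal/mol reaction energy in electronic energy between the separate, relaxed molecules of the two sides at ωB97M-V/def2-TZVP//B3LYP-D3(BJ)/def2-SVP in the gas phase.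

Next come the carbon-carbon contacts of the ring. The optimised structure has C2-C3 measuring 2.39 Å at the transition state. The forecast of 2.25 Å for C2-C3 was 0.14 Å too short, which counts as a hit. The new bond ends the path with C2-C3 measuring 1.54 Å at the product end of the path. The breaking bond shows C8-C2 measuring 1.53 Å at the reactant end of the path and C8-C2 measuring 2.30 Å at the transition state. The forecast of 2.15 Å for C8-C2 was 0.15 Å too short, which counts as a hit.

The hydrogen crosses the other side of the ring. On the oxygen side the computed path has O1-H1 measuring 0.99 Å at the reactant end of the path and O1-H1 measuring 1.61 Å at the transition state. On the nitrogen side stand H1-N4 measuring 1.06 Å and H1-N4 measuring 1.02 Å at the product end of the path.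

How far has each bond come at the transition state? By bond order is meant the Wiberg bond order in the IAO basis, by charge the IAO charge, at B3LYP-D3(BJ)/def2-SVP. The path has a single stage. The two carbon-carbon bonds carry C2-C3 with a bond order of 0.32 at the transition state and C8-C2 with a bond order of 0.36. The two bonds to hydrogen carry H1-N4 with a bond order of 0.75 and O1-H1 with a bond order of 0.14. The remaining pair of the ring has C8-O1 with a bond order of 1.60 and C3-N4 with a bond order of 1.35. Along the path O1-H1 and H1-N4 change together, and along the path C8-C2 changes before C2-C3. On the carbon side, C2-C3 has made 33% of its change in bond order at the transition state, and C8-C2 has made 64% of its change in bond order. These two bonds change less synchronously than the forecaster assumed, with breaking ahead of making. On the hydrogen side, H1-N4 has made 80% of its change in bond order, and O1-H1 has made 83% of its change in bond order. The four forming and breaking bonds have made 65% of their change in bond order on average. The blind forecast that the transition state would be central does not hold: the saddle point is late.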